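Let us draw the two partners side by side: `N#Cc1cccc([N:8]=[N+:5]=[N-:6])c1.O=C(C(F)(F)F)[CH:1]=[CH2:7]>>N#Cc1cccc([N:8]2[N:5]=[N:6][CH2:7][C@@H:1]2C(=O)C(F)(F)F)c1`. N8 carries the aryl ring, which has a cyano group on it, and N6 is the terminal nitrogen of the azide with nothing attached. C1 carries the carbonyl group with its trifluoromethyl group, and C7 is a bare methylene end. As drawn, from left to right, this step is a 1,3-dipolar cycloaddition of an azide to an alkene. The bonds N8-C1 and N6-C7 form, and the drawn product has a ring of five atoms: N8, N5, N6, C7 and C1.

From these structures alone, one would expect the trifluoromethyl ketone to speed the addition by lowering the acceptor orbital of the alkene. The cyano group was thought to push the barrier up, but the forecaster judged the alkene partner to weigh heavier. The forecaster reasoned that two pi systems must distort and that the azide must bend, so some barrier should remain. On the energy of the whole step, the forecaster reasoned that two pi bonds become two sigma bonds, and it expected a clear release of energy. It expected the lost conjugation of the alkene with the carbonyl and the new ring to take some of that back.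

Now we go to the pass itself. For what follows, energies are given in electronic energy at ωB97M-V/def2-TZVP//B3LYP-D3(BJ)/def2-SVP in the gas phase and a barrier is counted from the separated molecules, unless something else is named. Our transition state is the one with the carbonyl group s-trans to the reacting C1-C7 double bond. The calculation gives it a barrier of 16.9 kcal/mol above the separated molecules, in electronic energy at ωB97M-V/def2-TZVP//B3LYP-D3(BJ)/def2-SVP in the gas phase. As to the barrier, the blind forecast of 15.0 kcal/mol for the barrier in electronic energy above the separated molecules at ωB97M-V/def2-TZVP//B3LYP-D3(BJ)/def2-SVP in the gas phase lies 1.9 kcal/mol under the calculated value and counts as a hit.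

We keep the saddle point and change the kind of energy. With the zero-point energy included, we stand at a barrier of 18.0 kcal/mol above the separated molecules, in electronic energy with zero-point energy at ωB97M-V/def2-TZVP//B3LYP-D3(BJ)/def2-SVP in the gas phase. Enthalpy brings us to a barrier of 17.4 kcal/mol above the separated molecules, in enthalpy at ωB97M-V/def2-TZVP//B3LYP-D3(BJ)/def2-SVP in the gas phase. The free energy of activation is the gap in free energy between the saddle point and the starting molecules in their standard state. Here we write down a barrier of 32.0 kcal/mol above the separated molecules, in free energy (harmonic, 1 atm) at ωB97M-V/def2-TZVP//B3LYP-D3(BJ)/def2-SVP in the gas phase. The Grimme treatment of the low modes gives a barrier of 32.9 kcal/mol above the separated molecules, in free energy (low modes after Grimme, 1 atm) at ωB97M-V/def2-TZVP//B3LYP-D3(BJ)/def2-SVP in the gas phase. Changing the standard state gives a barrier of 30.1 kcal/mol above the separated molecules, in free energy (harmonic, 1 M) at ωB97M-V/def2-TZVP//B3LYP-D3(BJ)/def2-SVP in the gas phase. With both changes in place, we have a barrier of 31.0 kcal/mol above the separated molecules, in free energy (low modes after Grimme, 1 M) at ωB97M-V/def2-TZVP//B3LYP-D3(BJ)/def2-SVP in the gas phase.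

Next we hold the geometries and change the method. Keeping the structures of the saddle point and of the minima on both sides as B3LYP-D3(BJ)/def2-SVP gave them, the barrier in electronic energy above the separated molecules in the gas phase is 9.6 kcal/mol at B3LYP-D3(BJ)/def2-SVP, 7.6 kcal/mol at B3LYP-D3(BJ)/6-31G(d), 14.7 kcal/mol at B3LYP-D3(BJ)/def2-TZVP, 13.5 kcal/mol at PBE0-D3(BJ)/def2-TZVP and 16.9 kcal/mol at ωB97M-V/def2-TZVP. Swapping the basis set, going from B3LYP-D3(BJ)/def2-SVP to B3LYP-D3(BJ)/6-31G(d)//B3LYP-D3(BJ)/def2-SVP, in electronic energy in the gas phase, lowers the barrier, counted from the separated molecules, by 2.0 kcal/mol, and going from B3LYP-D3(BJ)/def2-SVP to B3LYP-D3(BJ)/def2-TZVP//B3LYP-D3(BJ)/def2-SVP, in electronic energy in the gas phase, raises the barrier, counted from the separated molecules, by 5.1 kcal/mol. Swapping the functional as well, going from B3LYP-D3(BJ)/def2-SVP to PBE0-D3(BJ)/def2-TZVP//B3LYP-D3(BJ)/def2-SVP, in electronic energy in the gas phase, raises the barrier, counted from the separated molecules, by 3.9 kcal/mol.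

Continuum solvent models come last on the board. At B3LYP-D3(BJ)/def2-SVP, in electronic energy, a conductor-like polarizable continuum model of toluene in place of the gas phase moves the barrier, counted from the separated molecules, by 0.8 kcal/mol: the two values count as about the same, and at B3LYP-D3(BJ)/def2-SVP, in electronic energy, the SMD (solvation model based on density) continuum model of toluene in place of the gas phase moves the barrier, counted from the separated molecules, by 0.4 kcal/mol: the two values count as about the same. Then, at B3LYP-D3(BJ)/def2-SVP, in electronic energy, a conductor-like polarizable continuum model of acetonitrile in place of the gas phase raises the barrier, counted from the separated molecules, by 1.4 kcal/mol, and at B3LYP-D3(BJ)/def2-SVP, in electronic energy, the SMD (solvation model based on density) continuum model of acetonitrile in place of the gas phase moves the barrier, counted from the separated molecules, by 0.2 kcal/mol: the two values count as about the same.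

Where does the step lead? The step has a reaction energy that comes to -27.0 kcal/mol between the separate, relaxed molecules of the two sides, in electronic energy at ωB97M-V/def2-TZVP//B3LYP-D3(BJ)/def2-SVP in the gas phase. The blind forecast of -31.0 kcal/mol for the reaction energy in electronic energy between the separate, relaxed molecules of the two sides at ωB97M-V/def2-TZVP//B3LYP-D3(BJ)/def2-SVP in the gas phase lies 4.0 kcal/mol under the calculated value. The path has a reaction energy that comes to -20.1 kcal/mol between the minima at the two ends of the path, in electronic energy at ωB97M-V/def2-TZVP//B3LYP-D3(BJ)/def2-SVP in the gas phase. We also note a reaction energy that comes to -15.4 kcal/mol between the minima at the two ends of the path, in electronic energy at B3LYP-D3(BJ)/def2-SVP in the gas phase.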